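Bonds to make and break, by label, in `COC[C@H:5](C)[CH2:9][O:2][C:7](C)=[O:1]>>COC[C:5](C)=[CH2:9].C[C:7](=[O:2])[OH:1]`: H5-O1 forms, while H5-C5 and C9-O2 break.

The step drawn here, read from left to right, is an ester pyrolysis (syn elimination of an acid from a carboxylic or carbonic ester).

The reactant `COC[C@H:5](C)[CH2:9][O:2][C:7](C)=[O:1]` is an acetate ester with no ring as drawn. Its alcohol part is a branched three-carbon chain that ends in a methyl ether. The ester oxygen O2 links C7 to the methylene carbon C9. C7 is the carbonyl carbon: it carries the acetyl methyl group and the double bond to O1, so O1 is the carbonyl oxygen. C9 bears two hydrogens and is bonded to C5. C5 is a stereocentre and bears four different things: H5, a methyl group, a methoxymethyl group and C9. H5 is the one hydrogen on C5, and it is the one hydrogen in the molecule that changes partner. Note which oxygen does what: H5 lands on O1, the carbonyl oxygen, and O2, the oxygen that leaves C9, stays on C7. At the saddle point the reacting atoms H5, O1, C7, O2, C9 and C5 form a ring of six atoms. One molecule gives two. In the alkene `[CH2:9]=[C:5](C)COC`, C5-C9 rises to a double bond, C5 bears the methyl and methoxymethyl groups, and its stereocentre is gone. In acetic acid `C[C:7](=[O:2])[OH:1]`, O2-C7 rises to a double bond, C7-O1 drops to a single bond, and O1 bears the former H5. The methyl ether and the two methyl groups are bystanders: none of their bonds is on the list of changes.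

The geometries come from B3LYP-D3(BJ)/def2-SVP; the barriers, electronic energies in the gas phase, count from the reactant at its lowest located minimum. From B3LYP-D3(BJ)/def2-SVP to ωB97M-V/def2-TZVP this step's barrier goes from 50.0 kcal/mol to 54.1 kcal/mol: by +4.1 kcal/mol. For that change the class's median is +4.6 kcal/mol over 95 steps computed alike; eight of ten lie between +3.4 kcal/mol and +6.2 kcal/mol; this step lies inside that span. In eight of ten or more of these steps the class's median, added to the barrier at B3LYP-D3(BJ)/def2-SVP, gave the barrier at ωB97M-V/def2-TZVP to within 1.6 kcal/mol: on a next step of the class computed alike allow for that much. On this step itself 50.0 kcal/mol with the median added gives 54.6 kcal/mol, 0.5 kcal/mol from the 54.1 kcal/mol at ωB97M-V/def2-TZVP: within that allowance; with nothing added the two barriers lie 4.1 kcal/mol apart; this step is one of the 95 steps counted.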